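A: How high is the barrier for this step?

B: Start with the drawing, a cobalt hydride holding an alkene side-on: `[CoH:3]<-1(<-[P:1](C)(C)C)(<-[CH2:2]=[CH:6]1CSc1c2C(=O)CCCc2c(C(OCC)=O)s1)(<-[C-:5]#[O+])<-[C-]#[O+]>>[Co:3]([CH2:2][CH2:6]CSc1c2C(=O)CCCc2c(s1)C(=O)OCC)(<-[C-:5]#[O+])(<-[C-]#[O+])<-[P:1](C)(C)C`. The change drawn is an insertion of an alkene into a cobalt-hydrogen bond that gives the linear alkyl.

A: What sits on the metal?

B: In the starting complex Co3 carries trimethylphosphine and two carbon monoxide ligands. H3 is bonded to Co3 as well, and C2 and C6 hold the alkene to the metal. C6 carries a thioether side chain that ends in a thiophene with a fused cyclohexanone ring and an ethyl ester.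

A: The forecaster had the drawing, the kind of step, the method and a note on the starting form, and no number. The forecaster read the metal as a saturated five-coordinate hydride and judged that insertion delivered H3 to the substituted carbon C6 and left C2 on cobalt as a primary alkyl. It reasoned that the alkene, lying out of line with Co3-H3, had to rotate first, which was cheap but added to the cost of reaching a four-centre saddle point. It judged the hydride migration itself easy, as the spherical orbital of hydrogen bonds in several directions at once. It expected the two carbonyls to leave the alkene weakly held and readily attacked, while the phosphine pushed H3 toward it and the substituent on C6 added some crowding. It reasoned that the step ran moderately downhill, with new carbon-hydrogen and cobalt-carbon bonds paying for the lost saturation, helped by an agostic contact or by sulfur reaching the metal through a five-membered ring. It expected an early to middling saddle point, with Co3-H3 only slightly stretched and H3 still far from C6.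

B: OrbMol v2 (a neural network potential) supplied structures and energies; OrbMol v2 imitates ωB97M-V/def2-TZVPD, and a small network taught at this level on like steps corrected both geometries and energies.

A: How high, then?

B: The scale is gas-phase electronic energy, from the first minimum. The step climbs to a saddle point 12.6 kcal/mol above the start. A single starting conformer lies behind the barrier. On the barrier the forecaster named 11.0 kcal/mol, which is 1.6 kcal/mol too low. The second minimum sits 4.7 kcal/mol above the first, which leaves a barrier that comes to 7.9 kcal/mol for the way back. For the end minus the start the guess came to -7.0 kcal/mol, 11.7 kcal/mol too low. Zero-point energy is left out of the electronic energies, while a hydrogen moves in this step. All three points were calculated with paired spins, as a singlet. Forms with the ligands rearranged were not computed, and no other reactive group of the molecule was tried.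

A: What do the bonds do?

B: C6-H3 forms while Co3-H3 and Co3-C6 turn into an agostic contact. At the saddle point C6-H3 is 1.69 Å, at the end 1.18 Å, and the guess for C6-H3 at the saddle point, 1.70 Å, came out 0.01 Å too long. Co3-H3 is 1.47 Å at the start, 1.49 Å in the transition structure and 1.70 Å at the end, and for Co3-H3 at the saddle point the guess was 1.53 Å, 0.04 Å too long. Co3-C6 comes to 2.09 Å at the saddle, against 2.04 Å at the start and 2.19 Å at the end. At the start C6-C2 is 1.41 Å, at the saddle point 1.41 Å, at the end 1.50 Å, and Co3-C2 passes from 2.03 Å in the transition structure to 1.95 Å at the end. The angle Co3-H3-C6 measures 82° in the transition structure, and the angle C2-Co3-H3 is 88° at the transition state.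

A: How do the groups on the metal stand?

B: At the start the alkene lies across the line from Co3 to H3, and at the saddle point it is still partly turned. On Co3, P1 starts beside H3, and at the end it still stands beside H3. Co3-C5 goes from 1.81 Å through 1.77 Å in the transition structure to 1.76 Å. At the end H3 and C6 are held by Co3 in an agostic contact that is not drawn. The calculation did not choose which carbon ends on cobalt; the drawing set it.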